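`CC(=O)[N-:1][N+:7](C)=[CH2:6].CO/[CH:2]=[CH:9]/C`

The bonds to be made are C6-C9 and N1-C2, and they are read from the reaction as drawn: `CC(=O)[N-:1][N+:7](C)=[CH2:6].CO/[CH:2]=[CH:9]/C>>CO[C@H:2]1[N:1](C(C)=O)[N:7](C)[CH2:6][C@@H:9]1C`. The step drawn here, read from left to right, is a 1,3-dipolar cycloaddition of an azomethine imine to an alkene. The dipole `CC(=O)[N-:1][N+:7](C)=[CH2:6]` is the three-atom chain N1, N7, C6. N1 carries the formal negative charge and the acetyl group. N7 carries the formal positive charge and a methyl group, and a double bond joins it to C6, a methylene end. The alkene `CO/[CH:2]=[CH:9]/C` has its trans double bond between C9 and C2: C2 bears a methoxy group and one hydrogen, while C9 bears a methyl group and one hydrogen. The drawing joins C6 to the methyl-bearing carbon and N1 to the methoxy-bearing carbon. C6-N7 drops to a single bond, and C9-C2 drops to a single bond. The product `CO[C@H:2]1[N:1](C(C)=O)[N:7](C)[CH2:6][C@@H:9]1C` is a neutral five-membered ring of two nitrogens and three carbons, in which C2 and C9 are new stereocentres and N1 and N7 each bear three single bonds. The two barriers told here count from the separated molecules; in this class two molecules meet at the saddle point; all at B3LYP-D3(BJ)/def2-SVP in the gas phase, the geometries and harmonic frequencies too. The path computed for this step runs through the endo saddle point. Endo and exo go by the alkene's methyl group here, and not by its ether group. The zero-point energy is the vibrational energy left at absolute zero; the saddle point's share less the starting point's is added to the electronic barrier. The electronic barrier of this step, 7.1 kcal/mol, becomes 8.3 kcal/mol with zero-point energy: the correction amounts to +1.2 kcal/mol. 101 of this class's steps give a median correction of +1.5 kcal/mol; their middle four fifths span +1.2 kcal/mol to +1.7 kcal/mol; the step told here lies at the lower end of that range. An estimate for a further step of the class: its electronic barrier and 1.5 kcal/mol on top, give or take 0.3 kcal/mol; at least four counted steps in five bear that out. Here: 8.6 kcal/mol by the sum, 8.3 kcal/mol by the calculation: 0.3 kcal/mol apart, inside the margin.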